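`[Ru:1]<-1([Cl:2])([Cl:6])(<-[CH2:4]=[CH:3]1Cn1cc(cc1)N1C[C@H](CO)OC1=O)(=[CH:5]c1ccc(cc1)F)<-[C]1N(C)C(=C(N1C)C)C`

The organic partner is an allyl group on a pyrrole nitrogen, held side-on on Ru1 through its alkene C3-C4, and the pyrrole also carries an oxazolidinone ring with a hydroxymethyl group. You asked how much energy this alkene needs to bond to the benzylidene carbon C5, which carries a para-fluorophenyl group. Here is the step: `[Ru:1]<-1([Cl:2])([Cl:6])(<-[CH2:4]=[CH:3]1Cn1cc(cc1)N1C[C@H](CO)OC1=O)(=[CH:5]c1ccc(cc1)F)<-[C]1N(C)C(=C(N1C)C)C>>[Ru:1]1([Cl:6])([Cl:2])([C@H:5](c2ccc(cc2)F)[CH2:4][C@H:3]1Cn1ccc(N2C(=O)O[C@H](C2)CO)c1)<-[C]1N(C)C(C)=C(C)N1C`. The step is a cycloaddition of a bound alkene to a ruthenium-carbon double bond. The ligands of Ru1 at the start include a tetramethyl imidazolylidene carbene and two chloride ligands. As drawn, C5-C4 forms; the side-on hold of the alkene gives way to a bond from C3 to Ru1. After the step, Ru1, C3, C4 and C5 make up a ring, with the fluorophenyl group on C5 and the pyrrole-bearing methylene on C3. Behind both geometries and energies stands OrbMol v2 (a neural network potential); OrbMol v2 imitates ωB97M-V/def2-TZVPD, and a small network trained at this level on similar steps corrected geometries and energies alike. The complex was taken as a singlet throughout.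

The forecaster was given the structures, the type of step, the method and a remark on the start, but no number. The forecaster reasoned that the alkene was already held on the metal, so little organisation was needed, and that the strongly donating carbene kept ruthenium rich in electrons and eased the ring closure. It judged that the aryl group on C5 stabilised the metal-carbon double bond and lost that help as C5 turned tetrahedral, which raised the barrier a little. It expected the para fluorine to do little, its withdrawing and donating influences cancelling. It reasoned further that the aryl group on C5 and the substituted methylene on C3 both pressed on the methyl groups of the carbene and on the chlorides, a further modest cost. It expected the distant pyrrole and oxazolidinone to matter little, apart from weak contacts or a folding of the flexible arm that favoured the start over the saddle point. It judged that a low barrier pointed to an early saddle point, yet it reasoned that joining metal-bound carbons demanded substantial approach, which placed the new bond well inside a nonbonded contact and clearly beyond the final single bond.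

Now for what the calculation found, taking the energy first. Counting starts at the starting minimum, in gas-phase electronic energy. The step takes a climb of 3.0 kcal/mol to the saddle point. The barrier is that of one initial conformer. Set that beside the forecast: for the barrier the forecast was 9.0 kcal/mol, 6.0 kcal/mol too high. The end lies at 0.8 kcal/mol against the start, which counts as level. One barrier of the step, forward or back, is near the method's error. One bookkeeping point: zero-point energy is left out of the electronic energies.

Now the geometry, beginning with the carbons that join. At the transition state C5-C4 is 2.01 Å, after the step 1.63 Å. The verdict on the geometry follows: on C5-C4 at the saddle point the forecaster offered 2.10 Å, which is 0.09 Å too long. The other bonds of the ring move along with this one. C3-C4 is 1.36 Å before the step, 1.43 Å at the saddle point and 1.54 Å after the step. Ru1-C5 passes from 1.84 Å before the step to 1.86 Å in the transition structure and to 1.94 Å after the step. Ru1-C3 goes from 2.09 Å at the transition state to 1.97 Å after the step. Ru1 keeps both chlorides and the carbene through the whole step. The angle Cl2-Ru1-Cl6 moves from 174° before the step to 173° in the transition state and to 175° after the step. The last look goes to the middle carbon of the new ring. At the transition state Ru1-C4 is 2.25 Å, after the step 2.21 Å. At the end C4 is within reach of Ru1, a contact that is not drawn.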